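On seeing `C=[C:7](/[C:1](C)=[CH:6]\C)[CH:8](N)[NH2:9]`, the forecaster thought of a hydrogen handed over within a ring of reacting atoms, with the molecule falling into two products. What can be read off the drawing without any reasoning? H9 sits on N9 in the reactant and on C6 in the product, so N9-H9 breaks and C6-H9 forms. C8-C7 breaks, and this gives `[H]/[N:9]=[CH:8]\N` and `C=[C:7]=[C:1](C)[CH2:6]C`. The reacting atoms H9, N9, C8, C7, C1 and C6 make a ring of six at the transition state.

How high should the barrier be? The forecaster reasoned that fragmentations of this type would be costly to begin with. It argued that making a cumulated diene would add to the cost, and that C7 would have to become linear inside the ring. The forecaster thought that the lone pair of the spectator amino group on C8 would help the carbon-carbon cleavage. It assumed that the functional would give rather low barriers, and the guessed barrier was a weighing of these points.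

What should the transition state look like? The forecaster expected the products to lie above the reactant, so it expected a late, product-like transition state. The forecaster pictured a C8-C7 bond that would be strongly stretched with the amino group's help. It guessed that the hydrogen would be beyond the middle of its transfer, so that N9-H9 should be clearly lengthened.

The RGD1 data set gives the saddle point and the energies: electronic energies at B3LYP-D3/TZVP in the gas phase, each side as the set optimised it, each molecule on its own. Ours, on the set's geometries, are the bond orders (Wiberg, IAO basis) and the IAO charges, at B3LYP-D3(BJ)/def2-SVP. The set assigned the saddle point to this reaction with a trained classifier, and it reports no path followed from it at a DFT level.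

What has to be known about the geometry is the length of each breaking bond. For the carbon-carbon bond the optimised saddle point has a C8-C7 distance of 2.14 Å at the transition state. On that length: the forecast of 2.20 Å for C8-C7 came out 0.06 Å too long, which counts as a hit. The bond to hydrogen comes next, and the same structure shows an N9-H9 distance of 1.34 Å. The forecast of 1.40 Å for N9-H9 came out 0.06 Å too long, which counts as a hit. On the other side of H9 stands a C6-H9 distance of 1.36 Å.

How high is the saddle point? The calculation finds a barrier above the reactant that comes to 54.9 kcal/mol. For this height, the blind forecast of 48.0 kcal/mol for the barrier came out 6.9 kcal/mol too low. Where do the products lie? The two sides differ by a reaction energy of 17.4 kcal/mol. The way back has a reverse barrier above the separate products that comes to 37.5 kcal/mol.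

How far has each bond come? The bond orders say it in shares: C8-C7 has made 60% of its change in bond order at the transition state, and N9-H9 has made 52% of its change in bond order. For the forming bond, C6-H9 has made 47% of its change in bond order. On the two bonds to H9: N9-H9 and C6-H9 are about equally far along at the transition state. Over all three, the three forming and breaking bonds have made 53% of their change in bond order on average at the transition state. As to the look of the saddle point, the blind forecast that the transition state would be late does not hold: the transition state is central.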